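The question is how high the barrier of this step stands, and what becomes of that number when the kind of energy or the level of theory changes.

The bonds that have to be made in `FC(F)(F)c1ccc([C:6]#[N+:5][CH2-:3])cc1.C[C:8](C(F)(F)F)=[O:1]>>C[C@:8]1(C(F)(F)F)[C:6](c2ccc(C(F)(F)F)cc2)=[N:5][CH2:3][O:1]1` are C6-C8 and C3-O1. In the first partner, N5 stands between C6 and C3; N5 bears the formal positive charge, C3 bears the formal negative one, and C6 carries a benzene ring with a trifluoromethyl group. In the second partner, C8 carries a methyl group and a trifluoromethyl group and is double-bonded to O1. C8-O1 drops to a single bond, and C6-N5 drops from a triple to a double bond. The product has a five-membered ring.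

As drawn, from left to right, this step is a 1,3-dipolar cycloaddition of a nitrile ylide to a carbonyl group.

How high is the saddle point on the way to that ring? What does each kind of energy give, and what does each level give?

To answer, unless something else is named, barriers are counted from the complex of the two partners and given in electronic energy, in the gas phase, at ωB97M-V/def2-TZVP//B3LYP-D3(BJ)/def2-SVP. The calculation finds a barrier of 2.3 kcal/mol in electronic energy above the complex of the two partners at ωB97M-V/def2-TZVP//B3LYP-D3(BJ)/def2-SVP in the gas phase.

The kinds of energy come next. With zero-point energy included, the step has a barrier of 2.8 kcal/mol in electronic energy with zero-point energy above the complex of the two partners at ωB97M-V/def2-TZVP//B3LYP-D3(BJ)/def2-SVP in the gas phase. Alongside it, at B3LYP-D3(BJ)/def2-SVP in the gas phase, electronic energy with zero-point energy in place of electronic energy moves the barrier, counted from the complex of the two partners, by 0.5 kcal/mol: the two values count as about the same.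

The enthalpy of activation is the enthalpy of the saddle point minus that of the starting minimum, with thermal terms added to the electronic energy and the zero-point energy. In enthalpy, the step shows a barrier of 1.9 kcal/mol in enthalpy above the complex of the two partners at ωB97M-V/def2-TZVP//B3LYP-D3(BJ)/def2-SVP in the gas phase. Alongside it, at B3LYP-D3(BJ)/def2-SVP in the gas phase, enthalpy in place of electronic energy moves the barrier, counted from the complex of the two partners, by 0.4 kcal/mol: the two values count as about the same.

The harmonic treatment of free energy yields a barrier of 5.2 kcal/mol in free energy (harmonic, 1 atm) above the complex of the two partners at ωB97M-V/def2-TZVP//B3LYP-D3(BJ)/def2-SVP in the gas phase. For this kind, at B3LYP-D3(BJ)/def2-SVP in the gas phase, free energy (harmonic, 1 atm) in place of electronic energy raises the barrier, counted from the complex of the two partners, by 2.9 kcal/mol. Treating the low modes after Grimme yields a barrier of 4.2 kcal/mol in free energy (low modes after Grimme, 1 atm) above the complex of the two partners at ωB97M-V/def2-TZVP//B3LYP-D3(BJ)/def2-SVP in the gas phase. With that treatment, at B3LYP-D3(BJ)/def2-SVP in the gas phase, free energy (low modes after Grimme, 1 atm) in place of electronic energy raises the barrier, counted from the complex of the two partners, by 1.9 kcal/mol.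

The standard state is the remaining choice. With the other standard state, the harmonic treatment yields a barrier of 5.2 kcal/mol in free energy (harmonic, 1 M) above the complex of the two partners at ωB97M-V/def2-TZVP//B3LYP-D3(BJ)/def2-SVP in the gas phase. Here, at B3LYP-D3(BJ)/def2-SVP in the gas phase, free energy (harmonic, 1 M) in place of electronic energy raises the barrier, counted from the complex of the two partners, by 2.9 kcal/mol. The treatment after Grimme yields a barrier of 4.2 kcal/mol in free energy (low modes after Grimme, 1 M) above the complex of the two partners at ωB97M-V/def2-TZVP//B3LYP-D3(BJ)/def2-SVP in the gas phase. Here, at B3LYP-D3(BJ)/def2-SVP in the gas phase, free energy (low modes after Grimme, 1 M) in place of electronic energy raises the barrier, counted from the complex of the two partners, by 1.9 kcal/mol.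

Now the geometries stay and the level changes. In the calculation, one set of structures, the saddle point and the minima on both sides as optimised at B3LYP-D3(BJ)/def2-SVP, gives a barrier in electronic energy above the complex of the two partners in the gas phase of 2.2 kcal/mol at B3LYP-D3(BJ)/def2-SVP, 3.4 kcal/mol at B3LYP/6-31G(d), 2.5 kcal/mol at B3LYP-D3(BJ)/def2-TZVP, 2.6 kcal/mol at M06-2X/6-311+G(d,p) and 2.3 kcal/mol at ωB97M-V/def2-TZVP.

Three of these levels can be set against the level of the geometries. Taking them in turn, with B3LYP-D3(BJ)/def2-SVP as the reference, B3LYP/6-31G(d)//B3LYP-D3(BJ)/def2-SVP gives a barrier, counted from the complex of the two partners, that is 1.2 kcal/mol higher, in electronic energy in the gas phase. Next, with B3LYP-D3(BJ)/def2-SVP as the reference, B3LYP-D3(BJ)/def2-TZVP//B3LYP-D3(BJ)/def2-SVP moves the barrier, counted from the complex of the two partners, by no more than 0.3 kcal/mol, in electronic energy in the gas phase: the two values count as about the same. Finally, with B3LYP-D3(BJ)/def2-SVP as the reference, M06-2X/6-311+G(d,p)//B3LYP-D3(BJ)/def2-SVP moves the barrier, counted from the complex of the two partners, by no more than 0.4 kcal/mol, in electronic energy in the gas phase: the two values count as about the same.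

Where does the step lead? The step shows a -57.1 kcal/mol reaction energy in electronic energy between the minima at the two ends of the path at ωB97M-V/def2-TZVP//B3LYP-D3(BJ)/def2-SVP in the gas phase. It has a -49.8 kcal/mol reaction energy in electronic energy between the minima at the two ends of the path at B3LYP-D3(BJ)/def2-SVP in the gas phase.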